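Which bonds change in this step, and what does the calculation say about its barrier?

Good question; let us take it slowly and start with the groups on the reacting carbons in `CC(=O)OC[CH2:8][C:9](C)(C)[S@@:4](C)=[O:3]>>CC(=O)OC[CH:8]=[C:9](C)C.C[S:4][OH:3]`.

As drawn, from left to right, this step is a sulfoxide syn elimination.

C9 bears two methyl groups and the sulfur S4. S4 in turn bears a methyl group and the oxygen O3, and it is a stereocentre as drawn. C8, the neighbour of C9, bears H8, one further hydrogen and a methylene group, and that methylene group is tied to the oxygen of an acetate ester.

Now follow the atoms. H8 passes from C8 to O3, so H8-C8 breaks and H8-O3 forms. C9-S4 breaks in the same step, and C8-C9 rises to a double bond. The sulfur-oxygen link is drawn double on the left and single on the right. The two products are the unsaturated ester `CC(=O)OC[CH:8]=[C:9](C)C` and the small molecule `C[S:4][OH:3]`, in which O3 stands between S4 and H8.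

Every barrier is taken from the reactant at its lowest located minimum; every structure stays as optimised in the gas phase; a solvent model changes the energy alone; the level is B3LYP-D3(BJ)/def2-SVP throughout, and the kind of energy is electronic.

This step has a barrier of 21.9 kcal/mol in the gas phase and one of 23.5 kcal/mol in a conductor-like polarizable continuum model of acetonitrile, and the shift is +1.6 kcal/mol.

Taking the 127 counted steps of the class together, the median of the shifts is +2.0 kcal/mol, and +0.8 kcal/mol to +3.0 kcal/mol is the span of eight in ten; this step is not one of the counted; it lies within that span.

Should a further step of the class come up, its barrier in the gas phase plus 2.0 kcal/mol stands for the one in the conductor-like model of acetonitrile, the margin being 1.2 kcal/mol, the farthest that the span runs from its median; the margin takes up the spread of the shift: how near a continuum model comes to a real solvent is another matter; more than half of the median shift is margin here (1.2 kcal/mol of 2.0 kcal/mol): the direction carries to a further step, the size much less so.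

Carried out on this step, the rule gives 21.9 kcal/mol plus 2.0 kcal/mol, that is 23.9 kcal/mol; computed in the conductor-like model of acetonitrile, the barrier is 23.5 kcal/mol, so that 0.4 kcal/mol lies between the two, inside the margin; the barrier in the gas phase, left as it is, lies 1.6 kcal/mol from the value computed in the conductor-like model of acetonitrile. With the geometries unchanged, a better level, ωB97M-V/def2-TZVP, gives this step a gas-phase barrier of 34.0 kcal/mol.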